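`C/[N+:8]([CH2-:3])=[CH:4]/c1ccc([N+](=O)[O-])cc1.Br[C:6]#[CH:7]`

What happens to this ring closure when the 4-nitrophenyl group on C4 is replaced by an acetyl group?

Let us begin with what stays the same in both reactions. The partner `[CH:7]#[C:6]Br` carries bromine on C6 and hydrogen on C7. It meets a chain of C3, N8 and C4, with a methyl group on N8. In each reaction C4-C6 forms and C3-C7 forms, C4-N8 drops to a single bond, and C6-C7 drops to a double bond. Both products are rings holding N8, C3, C7, C6 and C4, with bromine still on C6. Here is the 4-nitrophenyl member as drawn: `C/[N+:8]([CH2-:3])=[CH:4]/c1ccc([N+](=O)[O-])cc1.Br[C:6]#[CH:7]>>C[N:8]1[CH2:3][CH:7]=[C:6](Br)[C@@H:4]1c1ccc([N+](=O)[O-])cc1`. And here is the acetyl member: `C/[N+:8]([CH2-:3])=[CH:4]/[C:5](C)=[O:2].Br[C:6]#[CH:7]>>C[N:8]1[CH2:3][CH:7]=[C:6](Br)[C@H:4]1[C:5](C)=[O:2]`.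

Now compare the two drawings. One group differs, and it sits directly on C4, an atom that gains a bond. In the acetyl member, C4 carries the carbonyl carbon C5. In the other member, it carries a ring carbon. That leaves three questions. What does the swap do to the barrier? What does it do to the two new bonds? And does any difference stay at C4 or reach C3?

We need one convention for the energies: unless the sentence names something else, read every energy as electronic energy at ωB97M-V/def2-TZVP on geometries from B3LYP-D3(BJ)/def2-SVP in the gas phase and every barrier as measured from the separated molecules. On the barrier, going from the acetyl member to the 4-nitrophenyl member lowers the barrier in electronic energy above the separated molecules at ωB97M-V/def2-TZVP//B3LYP-D3(BJ)/def2-SVP in the gas phase by 3.8 kcal/mol, from 5.2 kcal/mol to 1.4 kcal/mol.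

Next, look at each transition state in turn. The acetyl member reaches a transition state in which its carbonyl is turned s-cis to the reacting C4-N8 double bond. For the description of bonds and atoms, bond orders are Wiberg bond orders in the IAO basis and charges are IAO charges, at B3LYP-D3(BJ)/def2-SVP. The group sits on C4. The bond to begin with is therefore C4-C6, and then comes C3-C7. How far has each one come in the two members?

The two members are about the same in the share of its change in bond order that C4-C6 has made, the share of its change in bond order that C3-C7 has made, the charge on C6 and the charge on C7, all at the transition state. The transition state is early in both members. At the transition state of the acetyl member, C3-C7 and C4-C6 are about equally far along.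

Now turn to the two carbons of the chain that are gaining bonds. Start at the atom that carries the changed group: the charge on C4 at the transition state of the acetyl member, -0.20 e, is more negative than that at the transition state of the 4-nitrophenyl member, -0.13 e. At the other end of the chain, the charge on C3 at the transition state of the acetyl member, -0.21 e, is more positive than that at the transition state of the 4-nitrophenyl member, -0.24 e.

Where does the step end once the ring is closed? Comparing the two products with their starting molecules, the reaction energy in electronic energy between the separate, relaxed molecules of the two sides at ωB97M-V/def2-TZVP//B3LYP-D3(BJ)/def2-SVP in the gas phase for the 4-nitrophenyl member, -90.5 kcal/mol, is lower than that for the acetyl member, -77.7 kcal/mol.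

Finally, return to the barriers and view them from the geometry calculation: the barrier in electronic energy above the separated molecules at B3LYP-D3(BJ)/def2-SVP in the gas phase for the 4-nitrophenyl member, -0.8 kcal/mol, is lower than that for the acetyl member, 1.5 kcal/mol.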